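`O=C1CC[N+:3](=[CH2:2])[N-:4]1.COC[N:7]=[CH2:5]`

The bonds we have to make are C2-N7 and N4-C5, and the reaction we write them into is `O=C1CC[N+:3](=[CH2:2])[N-:4]1.COC[N:7]=[CH2:5]>>COC[N:7]1[CH2:2][N:3]2CCC(=O)[N:4]2[CH2:5]1`. The step drawn here, read from left to right, is a 1,3-dipolar cycloaddition of an azomethine imine to an imine. Two double bonds of the drawing stay on as links: C2-N3 drops to a single bond, and N7-C5 drops to a single bond.

Let us read the partners one at a time. On the left of the board stands `O=C1CC[N+:3](=[CH2:2])[N-:4]1`. Its ring has five atoms, and a carbonyl group sits in that ring. N3 carries the positive charge and the double bond out to the methylene carbon C2. N4 carries the negative charge, is bonded to N3 and stands next to the carbonyl carbon. Beside it we write `COC[N:7]=[CH2:5]`. Here C5 is a methylene carbon, double bonded to N7, and N7 carries the methoxymethyl group.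

C2 takes up N7 and N4 takes up C5, so a new ring closes through C2, N3, N4, C5 and N7. The drawing we arrive at is `COC[N:7]1[CH2:2][N:3]2CCC(=O)[N:4]2[CH2:5]1`. It shows two five-membered rings that share a nitrogen-nitrogen bond. The formal charges on N3 and N4 are gone from it, and the carbonyl group and the methoxymethyl group come through as they were.

Now we walk the path, and two agreements go on the board. Barriers are counted from the complex of the two partners; unless something else is named they are given in electronic energy, in the gas phase, at B3LYP-D3(BJ)/def2-SVP. Also, bond orders are Wiberg bond orders in the IAO basis.

We put our finger on C2 and N7, then on N4 and C5, and the computed path tells us that at 23% of the stretch of the path in which the bonds change the electronic energy at B3LYP-D3(BJ)/def2-SVP in the gas phase is 7.6 kcal/mol above the complex of the two partners, with C2-N7 at 2.48 Å (bond order 0.10), N4-C5 at 2.42 Å (0.12).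

Where on the path does the transition state lie? The calculation finds that the transition state comes at 55% of the stretch of the path in which the bonds change.

How high is that saddle point? For the climb we write down a barrier in electronic energy above the complex of the two partners at B3LYP-D3(BJ)/def2-SVP in the gas phase that comes to 14.8 kcal/mol. Right beside it goes a barrier in electronic energy above the complex of the two partners at ωB97M-V/def2-TZVP//B3LYP-D3(BJ)/def2-SVP in the gas phase that comes to 15.0 kcal/mol.

How far have the bond changes come at the transition state? Judged by how far the bond changes have come at the transition state, 42% on average (under 40% early, over 60% late), the transition state is central; the per cent of the stretch says where it lies on the way, which is another measure. The path has a single stage. The shape of this transition state is exo.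

What lengths and bond orders do C2-N7 and N4-C5 have at that saddle point? On the computed path, at 55% of the stretch of the path in which the bonds change the electronic energy at B3LYP-D3(BJ)/def2-SVP in the gas phase is 14.8 kcal/mol above the complex of the two partners, with C2-N7 at 2.01 Å (bond order 0.44), N4-C5 at 2.09 Å (0.39).

We stay with C2 and N7, and with N4 and C5, and walk on, and in the calculation at 100% of that stretch the energy is -13.0 kcal/mol, with C2-N7 at 1.50 Å (bond order 0.95), N4-C5 at 1.53 Å (0.92).

At 100% of that stretch the path is not yet at its end: the energy there lies 11.6 kcal/mol above the minimum at the product end of the path. The calculation gives a reaction energy in electronic energy between the minima at the two ends of the path at B3LYP-D3(BJ)/def2-SVP in the gas phase that comes to -24.6 kcal/mol.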